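Look at `C[C:8]1=[C:3](C)[C@@H:5](Br)[C:2]1=O` as drawn. The molecule is a ring of four carbons. What sits on the reacting atoms? C2 carries the carbonyl oxygen, C5 carries a bromine and a hydrogen, and C3 and C8 each carry a methyl group and share the ring double bond.

Which bonds have to change? C2-C5 breaks. C8-C3 drops to a single bond. C2-C8 rises to a double bond, and C3-C5 rises to a double bond. You can see what that does to the drawing: the ring opens, and C2 ends up as the central carbon of a ketene group, with its oxygen on one side and C8 on the other.

Where is the fork, then, if the same bonds change on both routes? It lies at C3-C5, where the bromine can end up on either side of the new double bond. The Z-alkene path gives `CC(=C=O)/C(C)=C\Br`, and the E-alkene path gives `CC(=C=O)/C(C)=C/Br`.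

What would you predict from these drawings alone? A forecaster who saw only the structures pictured a ring opening in which bromine would swing either outward or inward. The forecaster reasoned that outward rotation would give the E-alkene, and that inward rotation would give the Z-alkene. The forecaster argued that filled lone pairs on bromine would meet the breaking bond in a repulsive overlap on inward rotation. The forecaster thought that an inward swing would carry bromine close to the carbonyl oxygen. The forecaster expected that the E-alkene path would have the lower barrier, and it guessed a definite figure for the gap.

Barriers are counted from the reactant at its lowest located minimum; unless something else is named they are given in electronic energy, in the gas phase, at ωB97M-V/def2-TZVP//B3LYP-D3(BJ)/def2-SVP. On the ordering of the two paths, the blind forecast that the E-alkene path would have the lower barrier holds: the barrier in electronic energy above the reactant at its lowest located minimum at ωB97M-V/def2-TZVP//B3LYP-D3(BJ)/def2-SVP in the gas phase on the Z-alkene path, 37.6 kcal/mol, is higher than that on the E-alkene path, 29.2 kcal/mol. The blind forecast of 5.0 kcal/mol for the gap by which the E-alkene path would lie below the other, both barriers taken in electronic energy above the reactant at its lowest located minimum at ωB97M-V/def2-TZVP//B3LYP-D3(BJ)/def2-SVP in the gas phase, came out 3.4 kcal/mol too small.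

Where does the calculation leave the pair? The E-alkene path is favoured over the Z-alkene path, of the paths computed. In numbers, the barrier in electronic energy above the reactant at its lowest located minimum at ωB97M-V/def2-TZVP//B3LYP-D3(BJ)/def2-SVP in the gas phase of the E-alkene path lies 8.4 kcal/mol below that of the Z-alkene path.

Next come the transition states themselves. By bond order is meant the Wiberg bond order in the IAO basis, at B3LYP-D3(BJ)/def2-SVP. How much of its change has C2-C5 made at each one? The share of its change in bond order that C2-C5 has made at the Z-alkene transition state, 64%, and that at the E-alkene transition state, 61%, are about the same. And where do the two saddle points sit along their paths? The transition state is late in both paths.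

Now turn to the products. The reaction energy in electronic energy between the separate, relaxed molecules of the two sides at ωB97M-V/def2-TZVP//B3LYP-D3(BJ)/def2-SVP in the gas phase on the E-alkene path, 6.1 kcal/mol, is lower than that on the Z-alkene path, 8.5 kcal/mol.

Finally, look at the barriers once more: the barrier in electronic energy above the reactant at its lowest located minimum at B3LYP-D3(BJ)/def2-SVP in the gas phase on the E-alkene path, 26.3 kcal/mol, is lower than that on the Z-alkene path, 35.1 kcal/mol.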